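Two drawings to keep side by side in these notes: `C=[CH:11][CH:12]=O.N[CH:5]=[CH2:14]>>C=[CH:11][CH:5](N)[CH2:14][CH:12]=O` and `C[C:1](=[O:6])[CH:10](C)[N:9](C)O.[OH2:4]>>C[C:1]([OH:6])([N:9](C)O)[CH:10](C)[OH:4]`. I'll call them the first reaction and the second reaction, in that order, and each label belongs to its own drawing alone.

First reaction, then. Going in is a three-carbon aldehyde, `C=[CH:11][CH:12]=O`. Its carbonyl carbon C12 is joined to C11, and C11 carries a double bond out to a terminal methylene. Next to it sits a vinyl amine, `N[CH:5]=[CH2:14]`, where C5 bears the amino group and is double-bonded to the methylene carbon C14.

Now walk through what changes. C12-C11 breaks. C5-C11 forms, and C14-C12 forms. C5-C14 drops to a single bond. That makes two bonds forming and one breaking, plus the double bond of the amine giving way to a single one. The carbonyl of the aldehyde and the terminal double bond at C11 are drawn the same on both sides, and the amino group stays on C5.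

Read the product, `C=[CH:11][CH:5](N)[CH2:14][CH:12]=O`, from one end: the terminal methylene, then C11, then C5 with its amino group, then the methylene C14, then the aldehyde carbon C12. The two carbons of the amine now stand between C11 and C12, and the carbon skeleton is a single chain of five. C5 has four single bonds: to the nitrogen, to C11, to C14 and to its hydrogen. The reacting atoms form a ring of four atoms at the transition state: C5, C11, C12 and C14.

The level is ωB97M-V/def2-TZVP on geometries from B3LYP-D3(BJ)/def2-SVP in the gas phase throughout; each barrier is counted from the separated molecules. Temperature 298.15 K; zero-point and thermal terms from a frequency calculation at B3LYP-D3(BJ)/def2-SVP. The barrier of the first reaction, kind by kind, in kcal/mol: 48.4 (electronic energy), 49.8 (with zero-point energy), 48.6 (enthalpy), 62.2 (free energy, harmonic, 1 atm), 60.4 (free energy, low modes after Grimme, 1 M).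

Second reaction now. Going in here are a ketone, `C[C:1](=[O:6])[CH:10](C)[N:9](C)O`, and water, `[OH2:4]`. The carbonyl carbon C1 carries a methyl group, has O6 as its oxygen and is joined to C10. C10 carries a methyl group, a hydrogen and N9, and N9 in turn bears a methyl group and a hydroxyl group. The water brings O4 and the named hydrogen H4.

Three bonds form here: C1-N9, C10-O4 and O6-H4. Two break: C10-N9 and O4-H4. C1-O6 drops to a single bond. Read atom by atom, N9 has moved from C10 over to C1, and the water has been split across the molecule, with O4 ending on C10 and H4 ending on O6.

In the product, `C[C:1]([OH:6])([N:9](C)O)[CH:10](C)[OH:4]`, C1 carries its methyl group, the hydroxyl group at O6, N9 and C10. C10 carries its methyl group, its hydrogen and the hydroxyl group at O4. N9 keeps its methyl group and its hydroxyl group. The molecule now has three hydroxyl groups, two on carbon and one on nitrogen. The reacting atoms form a ring of six atoms at the transition state: C1, O6, H4, O4, C10 and N9.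

Put the two drawings next to each other. Each product keeps every atom of what went in, and in each a group ends up on a new neighbour: the two amine carbons slip into a carbon-carbon bond in the first reaction, while a nitrogen shifts to the adjacent carbon in the second reaction. The first reaction changes carbon-carbon bonds alone, and its aldehyde comes through with the carbonyl intact. The second reaction changes bonds among carbon, nitrogen, oxygen and hydrogen, and its carbonyl is gone. The carbon chain of the ketone stays as drawn, whereas the chain in the first reaction is rebuilt. The product of the first reaction has two double bonds, and the product of the second reaction has none. The groups on the carbons differ as well: amino and aldehyde in one drawing, methyl, hydroxyl and a substituted nitrogen in the other.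

The second reaction's barrier in kcal/mol: electronic energy 47.8; with zero-point energy 49.0; enthalpy 47.4; free energy (harmonic, 1 atm) 59.4; free energy (low modes after Grimme, 1 M) 57.3. Moving the standard state from 1 atm to 1 M lowers both free-energy barriers by 1.9 kcal/mol at 298.15 K (RT ln 24.46): in each reaction two molecules become one saddle point. Apart from the standard state, the last step moves the first reaction's barrier by +0.1 and the second's by -0.2 kcal/mol: the low modes' treatment after Grimme.

in the second reaction a hydrogen is among the atoms whose bonds form or break, in the first reaction none is; both start from two molecules and end as one; the two are paired because their electronic barriers lie within 5.0 kcal/mol, their heavy atoms within three, they share no molecule and are not of one class.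

The two barriers, within 1.0 kcal/mol of each other in electronic energy, lie 3.1 kcal/mol apart in free energy (low modes after Grimme, 1 M), the first reaction's the higher. Zero-point energy gives +0.2, the step to enthalpy +0.4, the step to free energy +1.6 and the last step +0.3 kcal/mol to the first reaction's barrier less the second's: in sum +2.5 kcal/mol, from +0.6 kcal/mol in electronic energy to +3.1 kcal/mol in free energy (low modes after Grimme, 1 M); a plus raises the first reaction's barrier against the second's. Of the four steps the step to free energy moves the gap most; in 42 of every 100 pairs of this kind (a hydrogen at the changing bonds in one reaction alone; both from two molecules to one) chosen as this one is, computed alike, in which one step leads at all, the same step leads. From enthalpy to free energy (harmonic, 1 atm) the first reaction's barrier shifts by +13.6 and the second reaction's by +12.0 kcal/mol; 1.6 kcal/mol lies between the two steps, and the higher one is the first reaction's. Of the first reaction's step of +13.6 kcal/mol from enthalpy to free energy (harmonic, 1 atm), translation gives +10.6, rotation +5.2, the vibrations -2.2 kcal/mol. The second reaction: translation +10.2, rotation +2.9, vibrations -1.1 kcal/mol: together the step of +12.0 kcal/mol from enthalpy to free energy (harmonic, 1 atm). The gap between the two steps comes from the motion of whole molecules (translation and rotation), 2.7 kcal/mol; 1.1 kcal/mol of it is taken back by the vibrations; the larger of the two differences comes from the motion of whole molecules in 82 of 100 pairs of this kind in which this step leads. This pair's two zero-point steps are about the same; in 67 of 100 pairs of this kind the zero-point step is the lower where a hydrogen is among the atoms whose bonds form or break; this share is counted over all pairs of the kind, and asks only which zero-point step is the lower.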